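Picture what the forecaster had in front of it: the reactant `[CH2:6]=[CH:1][C@H:9]([O:8][C:2](=[CH2:5])OC)C(=O)NC`, the product `CNC(=O)/C=C/CCC(=O)OC`, the bonds that change, and the question to be answered. What did it lack? Every computed quantity. Keep that in mind while you follow the reasoning.

Read the structures yourself. C9 carries the amide group and is bonded to O8 and to C1. C2 carries a methoxy group and is bonded to O8 and to C5. C5-C6 forms and O8-C9 breaks. C9-C1 rises to a double bond, and C1-C6 drops to a single bond. C2-O8 rises to a double bond, and C5-C2 drops to a single bond. The reacting atoms form a ring of six atoms at the saddle point, in a chair shape.

Now the reasoning. The forecaster reasoned that the methoxy group on C2 would support positive character at that carbon as the oxygen lets go of C9. It expected this to bring the barrier below that of a plain allyl vinyl ether. The forecaster argued that the same group should make the breaking bond stretch beyond a normal single bond while the new carbon-carbon bond would still be long. The forecaster thought that the amide would end up conjugated with the new double bond, and that this should stabilise the product. It expected further help from the exchange of a carbon-carbon pi bond for a carbonyl group. From such a release of energy the forecaster inferred that the transition state should come early on the way, with bond formation not yet advanced.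

Now you turn to the calculation. The optimised saddle point has a single imaginary frequency of 421i cm-1. How long is the bond that is being made? The geometry shows a C5-C6 distance of 2.56 Å at the transition state. The forecast of 2.30 Å for C5-C6 is 0.26 Å shorter than the calculated value. And the bond that is being given up? Starting from an O8-C9 distance of 1.45 Å at the reactant end of the path, the path brings you to an O8-C9 distance of 1.87 Å at the transition state. On this second distance, the forecast of 2.05 Å for O8-C9 is 0.18 Å longer than the calculated value.

Lengths are one measure; bond orders are another. A word on terms: by bond order is meant the Wiberg bond order in the IAO basis, by charge the IAO charge, at B3LYP-D3(BJ)/def2-SVP. How far have the two bonds come? In the calculation C5-C6 has covered 22% of the way to its product bond order at the transition state, while O8-C9 has covered 47% of the way to its product bond order. You can also note that on average the two forming and breaking bonds stand at 35% of their change in bond order. As to where the saddle point stands along the way, the blind forecast that the transition state would be early holds: this is an early transition state.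

What remains is the height of the climb. You need the convention for the energies at this point: the level is ωB97M-V/def2-TZVP//B3LYP-D3(BJ)/def2-SVP in the gas phase and the energies are given in electronic energy, unless something else is named; a barrier is counted from the reactant at its lowest located minimum. For the whole step the computation gives a -37.0 kcal/mol reaction energy in electronic energy between the separate, relaxed molecules of the two sides at ωB97M-V/def2-TZVP//B3LYP-D3(BJ)/def2-SVP in the gas phase. The saddle point itself comes with a 24.8 kcal/mol barrier in electronic energy above the reactant at its lowest located minimum at ωB97M-V/def2-TZVP//B3LYP-D3(BJ)/def2-SVP in the gas phase. Regarding that height, the blind forecast of 24.5 kcal/mol for the barrier in electronic energy above the reactant at its lowest located minimum at ωB97M-V/def2-TZVP//B3LYP-D3(BJ)/def2-SVP in the gas phase lies 0.3 kcal/mol under the calculated value and counts as a hit.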